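Start with the drawing, and look at what stands on and beside the reacting atoms: `O=[C:2]1[CH2:9]/[C:3](=C/c2ccncc2)[O:6]1>>O=[C:2]=[O:6].C(c1ccncc1)=[C:3]=[CH2:9]`.

The step drawn here, read from left to right, is a loss of carbon dioxide from a 4-alkylidene beta-lactone to an allene.

What do you have on the left? The reactant `O=[C:2]1[CH2:9]/[C:3](=C/c2ccncc2)[O:6]1` holds a four-membered ring of three carbons and one oxygen. C2 is a carbonyl carbon of that ring, and it carries the ring's exocyclic oxygen. C9 is a methylene carbon with two hydrogens, bound to both C2 and C3. C3 carries an exocyclic double bond to a carbon that bears a pyridine ring. O6 is the ring oxygen, bound to both C2 and C3.

And on the right? You get two molecules: carbon dioxide, `O=C=O`, and the allene `[CH2:9]=[C:3]=Cc1ccncc1`, which has a methylene end at C9 and the pyridine ring on its other end.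

Which bonds are gone? C9-C2 breaks, and O6-C3 breaks. Does any pair of atoms become bonded that was apart on the left? None does. What you find instead are two bonds of the ring with a new order. C9-C3 rises to a double bond, which puts C3 at the centre of the allene with a double bond on each side. C2-O6 rises to a double bond, which gives C2 two double bonds to oxygen.

Geometries, harmonic frequencies and energies are all computed at B3LYP-D3(BJ)/def2-SVP in the gas phase; both reaction energies are differences between the separate, relaxed molecules of the two sides, product side less reactant side; throughout this class one molecule becomes two; free energies are for ideal gases at 298.15 K, each species at 1 atm.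

This step has an electronic reaction energy of 1.2 kcal/mol; in free energy it stands at -13.1 kcal/mol: a correction of -14.3 kcal/mol.

One molecule ends as two, so vibration has turned into free motion: the entropy term alone comes to -11.9 kcal/mol; beside the entropy term stands -2.4 kcal/mol of zero-point energy and thermal enthalpy.

Taking every class together, over 8,144 computed steps in which one molecule becomes two, none larger than 24 non-hydrogen atoms, the median of the corrections is -15.1 kcal/mol and four in five fall between -17.1 kcal/mol and -13.3 kcal/mol; for a step whose class is not counted, that gives: electronic reaction energy less 15.1 kcal/mol, margin 2.0 kcal/mol. That margin comes from the steps counted, most of which lose a small molecule, and does not hold for every class: many steps that split a molecule take off about 18 kcal/mol.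

-14.1 kcal/mol is the median correction of 60 counted steps of this one class; four in five of them lie from -14.3 kcal/mol to -13.6 kcal/mol; the step told here stands at the lower end of that range.

With the class known, take 14.1 kcal/mol off a further step's electronic reaction energy to get the one in free energy, with a margin of 0.5 kcal/mol, that range's farthest reach from its median; both margins are on the correction between the two kinds of energy, neither on the level's own error.

For this step the coarser estimate is -13.9 kcal/mol, the computed value -13.1 kcal/mol: 0.8 kcal/mol away, inside the coarser rule's margin of 2.0 kcal/mol.

With the class known, 1.2 kcal/mol less 14.1 kcal/mol comes to -12.9 kcal/mol, which leaves 0.2 kcal/mol to the computed -13.1 kcal/mol, inside the class's margin of 0.5 kcal/mol; on this step the class's rule is the closer of the two.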